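`O=C(c1ccc([C:9]#[N+:5][S-:2])cc1)C(F)(F)F.Br[C:4]#[CH:6]`

Start with what hangs on the atoms that react. C9, the carbon of the nitrile sulfide `O=C(c1ccc([C:9]#[N+:5][S-:2])cc1)C(F)(F)F`, carries a benzene ring, and para to that bond the ring carries a trifluoroacetyl group: a ketone carbonyl with a trifluoromethyl group on its other side. Next to C9 stands N5, drawn with a formal plus charge, and behind it S2, drawn with a formal minus charge. S2 carries nothing else and is the open end of the chain. The other molecule is bromoacetylene, `[CH:6]#[C:4]Br`, a chain of two carbons. C4 carries the bromine and C6 carries the hydrogen.

With every reacting atom labelled, the whole change is `O=C(c1ccc([C:9]#[N+:5][S-:2])cc1)C(F)(F)F.Br[C:4]#[CH:6]>>O=C(c1ccc(-[c:9]2[n:5][s:2][c:4](Br)[cH:6]2)cc1)C(F)(F)F`. C9-C6 forms between the carbon with the benzene ring and the carbon with the hydrogen, and S2-C4 forms between the sulfur end and the carbon with the bromine. C9-N5 and C6-C4 are both drawn triple in the reactants and stand as ring bonds in the product. No bond is drawn as breaking.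

The product, `O=C(c1ccc(-[c:9]2[cH:6][c:4](Br)[s:2][n:5]2)cc1)C(F)(F)F`, is an isothiazole, a ring of five atoms: three carbons, one nitrogen and one sulfur. The benzene ring now hangs on C9, whose ring neighbours are N5 and C6. The bromine stays on C4, which now sits between S2 and C6. The hydrogen stays on C6, the one ring carbon that carries a hydrogen. N5 and S2 remain bonded to each other, and the formal charges are gone from the drawing. The trifluoroacetyl group stays para on the benzene ring, with its carbonyl and its three fluorines drawn as they were.

This reaction's class has a card, which rests on 41 reactions of our own computing; each is, as drawn, a 1,3-dipolar cycloaddition of a nitrile sulfide to an alkyne, and has a path that joins its two ends; all of them are computed here along the path that bonds the substituted carbon of the alkyne to the sulfur end of the dipole, and pair a nitrile sulfide with a terminal alkyne; of this reaction the same holds, and the card was counted without it. A barrier counts from the separated molecules; all energies are electronic, at ωB97M-V/def2-TZVP//B3LYP-D3(BJ)/def2-SVP in the gas phase. The card's median barrier, 8.4 kcal/mol, serves as the estimate for this reaction; eight of ten of the card's barriers lie between 5.6 kcal/mol and 11.5 kcal/mol. How far such an estimate carries, the members show: left out in turn and given the median of the others, they are missed by 1.9 kcal/mol on the mean; for 44% of them the estimate lies within two kcal/mol. Computed for this reaction itself, the barrier is 11.8 kcal/mol. That lies over the upper end of the span of the card's middle eight tenths. The estimate missed by 3.4 kcal/mol, too low; that is larger than the card's mean error of 1.9 kcal/mol. At the saddle point, for C9-C6 the card's middle eight tenths run from 2.16 Å to 2.36 Å; the median of all, 2.24 Å, is the estimate; the calculated length, 2.32 Å, lies 0.08 Å from it; for S2-C4 the card's middle eight tenths run from 2.71 Å to 3.32 Å; the median of all, 2.85 Å, is the estimate; the calculated length, 2.79 Å, lies 0.06 Å from it. Of the two forming bonds, estimate and calculation have the same one as the longer: S2-C4. As judged by how far its bonds have changed, the saddle point is early.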